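Note to self: where does the saddle point of this step lie between its two ends, and how high is it? The step as drawn: `C1CC(/[CH:4]=[CH:1]\[CH2:3][SiH3:5])C1>>C1CC([C@@H:4]([SiH3:5])[CH:1]=[CH2:3])C1`. As drawn, from left to right, this step is a 1,3-silyl shift of an allylsilane.

Reading the left side: Si5 carries three hydrogens and sits on C3, a methylene carbon. C3 is joined to C1, and C1 is double-bonded to C4. C4 bears the ring. The ring has four carbons, and nothing in it changes as drawn. On the right side, Si5 sits on C4, and C3 is the methylene end of a double bond. So Si5-C4 forms and Si5-C3 breaks. C3-C1 rises to a double bond and C1-C4 drops to a single bond.

Two things are open. How stretched are the two silicon-carbon bonds at the saddle point? Which of them has moved further from where it began?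

The breaking bond starts as Si5-C3 at 1.90 Å at the reactant end of the path, and the forming bond ends as Si5-C4 at 1.91 Å at the product end of the path. The optimised saddle point has 2.35 Å for Si5-C4 and 2.35 Å for Si5-C3 at the transition state. Convention for what comes next: bond orders are Wiberg bond orders in the IAO basis and charges are IAO charges, at B3LYP-D3(BJ)/def2-SVP. The same structure shows Si5-C4 with a bond order of 0.25 at the transition state and Si5-C3 with a bond order of 0.26. Si5-C4 has covered 26% of the way to its product bond order, and Si5-C3 has covered 74% of the way to its product bond order. At the transition state, Si5-C3 is further along than Si5-C4. Along the three-carbon chain, the saddle point has C3-C1 with a bond order of 1.28 at the transition state and C1-C4 with a bond order of 1.27. The two forming and breaking bonds have made 50% of their change in bond order on average, and the saddle point is central.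

Is there a stopping point on the way across? Along the path the bonds change in one stage. The saddle point has a single imaginary frequency of 423i cm-1. How is the stretching shared in that mode? Si5-C4 makes up 42% of the stretching of the two forming and breaking bonds in the imaginary mode, and Si5-C3 makes up 58% of the stretching of the two forming and breaking bonds in the imaginary mode.

Si5 is the atom on the move. What charge does it carry on the way across, and what of the carbons at each end? The calculation puts 0.63 e on Si5 at the reactant end of the path and 0.74 e on Si5 at the transition state. The carbon it leaves shows -0.51 e on C3 at the reactant end of the path and -0.45 e on C3 at the transition state. The carbon it reaches shows -0.15 e on C4 at the reactant end of the path and -0.27 e on C4 at the transition state.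

Now the height. For the energies, the level is ωB97M-V/def2-TZVP//B3LYP-D3(BJ)/def2-SVP in the gas phase and the energies are given in free energy (harmonic, 1 M), unless something else is named; a barrier is counted from the minimum at the reactant end of the path. The climb to the saddle point is a barrier in free energy (harmonic, 1 M) above the minimum at the reactant end of the path at ωB97M-V/def2-TZVP//B3LYP-D3(BJ)/def2-SVP in the gas phase that comes to 49.1 kcal/mol. And where does the step end? The two ends are separated by a reaction energy in free energy (harmonic, 1 M) between the minima at the two ends of the path at ωB97M-V/def2-TZVP//B3LYP-D3(BJ)/def2-SVP in the gas phase that comes to 2.6 kcal/mol.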